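Notes to self on the ring closure `N[C:4]([C:2](O)=[O:5])=[C:1](O)O>>N[C:4]1=[C:2](O)[O:5][C:1]1(O)O`. Start with what sits where in the reactant `N[C:4]([C:2](O)=[O:5])=[C:1](O)O`. C1 is the end carbon of the carbon-carbon double bond to C4, and it carries two hydroxyl groups. C4 bears the amino group and is joined by a single bond to C2. C2 is the carbon of the carboxylic acid group: one hydroxyl on it, and the double bond to O5. As drawn, the two double bonds are separated by the C2-C4 single bond.

In the product `N[C:4]1=[C:2](O)[O:5][C:1]1(O)O` there is a ring made of C1, C4, C2 and O5. The C1-O5 bond forms, and that is the only new bond; nothing breaks. C1-C4 drops to a single bond. C2-C4 rises to a double bond. C2-O5 drops to a single bond, so O5 ends up as the ring oxygen and C1 ends up saturated, still with both hydroxyls. At the transition state the reacting atoms form a ring of four atoms.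

What would one say from the drawings alone? The forecaster reasoned that closing so small a ring should be costly. It reasoned that the ends would have to come toward each other while the conjugated system twists. The forecaster thought O5 a poor nucleophile toward C1, since the hydroxyl groups and the amino group should push electron density onto that carbon. It expected the amino group and the hydroxyls to take some energy off through polarization, but it thought that the penalty of giving up the carbonyl and the conjugation would remain. The forecaster judged that the product should lie well above the reactant, and it inferred that the transition state would look like the product. It expected one continuous climb and descent, since only one bond is made.

Now the path itself. Conventions: energies are given in electronic energy at B3LYP-D3(BJ)/def2-SVP in the gas phase, unless something else is named, and a barrier is counted from the minimum at the reactant end of the path; bond orders are Wiberg bond orders in the IAO basis and charges are IAO charges. The thing to watch is the distance between O5 and C1. In the calculation, at 25% of the stretch of the path in which the bonds change the electronic energy at B3LYP-D3(BJ)/def2-SVP in the gas phase is 52.5 kcal/mol above the minimum at the reactant end of the path, with C1-O5 at 2.27 Å (bond order 0.14). Where is the top? The transition state lies at 66% of the stretch of the path in which the bonds change. The climb comes out as a barrier in electronic energy above the minimum at the reactant end of the path at B3LYP-D3(BJ)/def2-SVP in the gas phase that comes to 55.2 kcal/mol, and a single-point check on the same geometries yields a barrier in electronic energy above the minimum at the reactant end of the path at ωB97M-V/def2-TZVP//B3LYP-D3(BJ)/def2-SVP in the gas phase that comes to 50.7 kcal/mol. On the height, the blind forecast of 38.0 kcal/mol for the barrier in electronic energy above the minimum at the reactant end of the path at B3LYP-D3(BJ)/def2-SVP in the gas phase was 17.2 kcal/mol too low. The blind forecast that the transition state would be late does not hold: judged by how far the bond changes have come, the transition state is central. Next look at the same contact at the product end of the stretch: at 98% of the stretch of the path in which the bonds change the electronic energy at B3LYP-D3(BJ)/def2-SVP in the gas phase is 53.3 kcal/mol above the minimum at the reactant end of the path, with C1-O5 at 1.62 Å (bond order 0.67). Regarding the course of the path as a whole, the blind forecast that the path would run in one stage holds: the path runs in one stage.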